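We begin at the reactant end of the path, with the reaction as drawn on the board: `C/[N+:9]([O-:1])=[CH:8]/c1cccc(Cl)c1.FC(F)(F)C[C:2]#[CH:3]>>C[N:9]1[O:1][CH:3]=[C:2](CC(F)(F)F)[C@H:8]1c1cccc(Cl)c1`. As drawn, from left to right, this step is a 1,3-dipolar cycloaddition of a nitrone to an alkyne.

Let us take the left side atom by atom. The nitrone is a chain of three heavy atoms, O1, N9 and C8. O1 carries the negative formal charge and N9 the positive one. N9 also bears a methyl group and is double bonded to C8. C8 bears one hydrogen and a chlorophenyl ring. In the alkyne, C3 is the terminal carbon with its hydrogen, and C2 is joined to it by the triple bond. C2 bears a methylene group, and that methylene group leads on to the trifluoromethyl group.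

Now the right side of the board. Two bonds form, C8-C2 and O1-C3. In the structure as drawn there, N9, O1, C3, C2 and C8 make a ring of five atoms. C8-N9 drops to a single bond. C2-C3 is drawn as a double bond in that ring, and the formal charges on N9 and O1 are gone. C3 keeps its hydrogen, C2 keeps the methylene group, and C8 keeps the chlorophenyl ring.

Let us fix our terms as we start putting numbers beside these atoms: unless something else is named, an energy here is an electronic energy at B3LYP-D3(BJ)/def2-SVP in the gas phase and a barrier is counted from the complex of the two partners. For the bonds, the bond orders are of Wiberg's kind, in the IAO basis.

We look at the pair C8 and C2, and at the pair O1 and C3: once 3% of the stretch of the path in which the bonds change lies behind, the electronic energy at B3LYP-D3(BJ)/def2-SVP in the gas phase has come to 8.6 kcal/mol above the complex of the two partners; C8-C2 measures 2.72 Å (bond order 0.05), O1-C3 measures 2.40 Å (0.08). The path runs in one stage.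

Where does the transition state lie? 42% of the stretch of the path in which the bonds change lies before the transition state. And how far have the two new bonds come there? The two forming bonds have made 33% of their change in bond order at the transition state, on average: by that measure (under 40% early, over 60% late) it is early; where it lies on the way, in per cent of the stretch, is another measure.

How high is the barrier? The climb to the saddle point comes out as a barrier that comes to 18.3 kcal/mol above the complex of the two partners, in electronic energy at B3LYP-D3(BJ)/def2-SVP in the gas phase. Beside it stands a barrier that comes to 21.2 kcal/mol above the complex of the two partners, in electronic energy at ωB97M-V/def2-TZVP//B3LYP-D3(BJ)/def2-SVP in the gas phase.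

Then we look again at C8 and C2, and at O1 and C3: once 97% of the stretch of the path in which the bonds change lies behind, the electronic energy at B3LYP-D3(BJ)/def2-SVP in the gas phase has come to 26.9 kcal/mol below the complex of the two partners; C8-C2 measures 1.63 Å (bond order 0.91), O1-C3 measures 1.42 Å (1.02). The path goes on beyond the point at 97% of that stretch: the energy there is still 10.6 kcal/mol above the minimum at the product end of the path. The calculation gives a -37.5 kcal/mol reaction energy between the minima at the two ends of the path, in electronic energy at B3LYP-D3(BJ)/def2-SVP in the gas phase.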